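The ring of atoms in which the bonds change belongs to the step `C(#C[CH2:3][OH:9])C[CH:4]=[O:2]>>C(#C[CH:3]=[O:9])C[CH2:4][OH:2]`; at the saddle point it has six members, C4, H3, C3, O9, H9 and O2. The steps of one class all share one pattern of changing bonds between the same elements; in this step a carbon-hydrogen bond forms, a hydrogen-oxygen bond forms, a carbon-hydrogen bond breaks, a hydrogen-oxygen bond breaks, a carbon-oxygen single bond becomes a double bond and a carbon-oxygen double bond becomes a single bond; the members are steps that start from one molecule, taken from two public data sets and computed anew. The class takes in which changing bonds share an atom and leaves out all else in a structure; in size the members go up to 10 non-hydrogen atoms. The reactant is an open chain of five carbons, with an aldehyde at one end and a primary alcohol at the other and a triple bond between them. C3 is the alcohol carbon: it bears two hydrogens, H3 among them, and the hydroxyl group O9-H9, and it is joined to one carbon of the triple bond. C4 is the aldehyde carbon: it bears one hydrogen and the doubly bound O2, and it is joined to a methylene group, which links it to the other carbon of the triple bond. Three carbons separate C3 from C4 along the chain. C3-H3 breaks and C4-H3 forms; O9-H9 breaks and O2-H9 forms. O9-C3 rises to a double bond and C4-O2 drops to a single bond. The product is an isomer of the reactant in which C3 is the new aldehyde carbon, bearing one hydrogen and the doubly bound O9 beside the triple bond, and C4 is a new alcohol carbon, bearing two hydrogens and the hydroxyl group O2-H9. In this class one molecule passes through the saddle point; its barriers here are measured from the minimum at the reactant end of the path, at B3LYP-D3(BJ)/def2-SVP, gas phase, on that level's own geometries and harmonic frequencies. A barrier with zero-point energy is the electronic barrier plus the change in the energy that vibrations retain at absolute zero. -3.5 kcal/mol: that is the correction of this step, whose barrier is 68.5 kcal/mol in electronic energy and 65.0 kcal/mol with zero-point energy. In the 76 steps counted for this class the median correction is -4.2 kcal/mol, four in five from -5.1 kcal/mol to -3.3 kcal/mol; this step's correction lies inside that range. The rule to carry over: electronic barrier less 4.2 kcal/mol gives the barrier with zero-point energy, within 0.9 kcal/mol for at least four in five counted steps. On this step the rule predicts 64.3 kcal/mol, the calculation finds 65.0 kcal/mol, 0.7 kcal/mol away, inside the margin. This step's electronic barrier is better taken from ωB97M-V/def2-TZVP, which on the same geometries gives 76.4 kcal/mol.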